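`C/[CH:2]=[N+:1](/C)[O-:7].c1coc(C[C:3]#[CH:8])n1`

C2 of the first molecule carries a methyl group and one hydrogen and is double-bonded to N1. N1 carries a methyl group and O7, with a formal plus charge on N1 and a formal minus charge on O7. In the second molecule C8 is the alkyne end, with one hydrogen, and C3 carries a methylene group that leads to a five-membered ring holding one oxygen and one nitrogen. That ring is drawn alike on both sides. The step as drawn: `C/[CH:2]=[N+:1](/C)[O-:7].c1coc(C[C:3]#[CH:8])n1>>C[C@H:2]1[N:1](C)[O:7][CH:8]=[C:3]1Cc1ncco1`. The step drawn here, read from left to right, is a 1,3-dipolar cycloaddition of a nitrone to an alkyne.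

Two bonds form, C2-C3 and O7-C8. C2-N1 is drawn double on the left and single on the right, and C3-C8 is drawn triple on the left and double on the right. In the product, C2, N1, O7, C8 and C3 make a five-membered ring. At the saddle point the reacting atoms form a ring of five atoms. The saddle point and the minima on both sides were optimised at B3LYP-D3(BJ)/def2-SVP, and every other level here is a single point on those geometries.

Two things are open. How high is the barrier at the geometry's own level? And how far does the number differ at the other levels, taken one after another?

The setting, unless another is named: electronic energy, B3LYP-D3(BJ)/def2-SVP, the gas phase; a barrier is measured from the separated molecules. The calculation gives a barrier of 7.7 kcal/mol at B3LYP-D3(BJ)/def2-SVP in the gas phase, in electronic energy, above the separated molecules. For the whole step it has a reaction energy of -50.3 kcal/mol at B3LYP-D3(BJ)/def2-SVP in the gas phase, in electronic energy, between the separate, relaxed molecules of the two sides.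

What becomes of these numbers with the dispersion term switched off and the basis set kept? That single point carries a barrier of 16.8 kcal/mol at B3LYP/def2-SVP//B3LYP-D3(BJ)/def2-SVP in the gas phase, in electronic energy, above the separated molecules. The same level puts the whole step at a reaction energy of -42.8 kcal/mol at B3LYP/def2-SVP//B3LYP-D3(BJ)/def2-SVP in the gas phase, in electronic energy, between the separate, relaxed molecules of the two sides. At B3LYP-D3(BJ)/def2-SVP, in electronic energy, the D3(BJ) dispersion term lowers the barrier, counted from the separated molecules, by 9.1 kcal/mol.

Now the basis sets, with the dispersion term back in. The first of these single points has a barrier of 7.1 kcal/mol at B3LYP-D3(BJ)/6-31G(d)//B3LYP-D3(BJ)/def2-SVP in the gas phase, in electronic energy, above the separated molecules. For the reaction it carries a reaction energy of -51.6 kcal/mol at B3LYP-D3(BJ)/6-31G(d)//B3LYP-D3(BJ)/def2-SVP in the gas phase, in electronic energy, between the separate, relaxed molecules of the two sides. Going from B3LYP-D3(BJ)/def2-SVP to B3LYP-D3(BJ)/6-31G(d)//B3LYP-D3(BJ)/def2-SVP, in electronic energy in the gas phase, moves the barrier, counted from the separated molecules, by 0.6 kcal/mol, which counts as about the same.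

And the second basis set? Here the saddle point stands at a barrier of 13.5 kcal/mol at B3LYP-D3(BJ)/def2-TZVP//B3LYP-D3(BJ)/def2-SVP in the gas phase, in electronic energy, above the separated molecules. The reaction comes to a reaction energy of -41.7 kcal/mol at B3LYP-D3(BJ)/def2-TZVP//B3LYP-D3(BJ)/def2-SVP in the gas phase, in electronic energy, between the separate, relaxed molecules of the two sides. Going from B3LYP-D3(BJ)/def2-SVP to B3LYP-D3(BJ)/def2-TZVP//B3LYP-D3(BJ)/def2-SVP, in electronic energy in the gas phase, raises the barrier, counted from the separated molecules, by 5.8 kcal/mol.

Two levels remain, M06-2X/def2-TZVP and PBE0-D3(BJ)/def2-TZVP, taken in that order. The first puts the saddle point at a barrier of 14.9 kcal/mol at M06-2X/def2-TZVP//B3LYP-D3(BJ)/def2-SVP in the gas phase, in electronic energy, above the separated molecules. Its figure for the whole step is a reaction energy of -46.3 kcal/mol at M06-2X/def2-TZVP//B3LYP-D3(BJ)/def2-SVP in the gas phase, in electronic energy, between the separate, relaxed molecules of the two sides. Going from B3LYP-D3(BJ)/def2-SVP to M06-2X/def2-TZVP//B3LYP-D3(BJ)/def2-SVP, in electronic energy in the gas phase, raises the barrier, counted from the separated molecules, by 7.2 kcal/mol.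

And the last one? The saddle point stands at a barrier of 11.4 kcal/mol at PBE0-D3(BJ)/def2-TZVP//B3LYP-D3(BJ)/def2-SVP in the gas phase, in electronic energy, above the separated molecules. The whole step comes to a reaction energy of -50.5 kcal/mol at PBE0-D3(BJ)/def2-TZVP//B3LYP-D3(BJ)/def2-SVP in the gas phase, in electronic energy, between the separate, relaxed molecules of the two sides. Going from B3LYP-D3(BJ)/def2-SVP to PBE0-D3(BJ)/def2-TZVP//B3LYP-D3(BJ)/def2-SVP, in electronic energy in the gas phase, raises the barrier, counted from the separated molecules, by 3.7 kcal/mol.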